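Which bonds change when this methoxy-bearing ring gives up its sulfur dioxide, and what does its barrier come to?

Begin with the groups on the reacting atoms in `CO[C@@H:8]1[CH:2]=[CH:6][CH2:1][S:9]1(=O)=O>>CO/[CH:8]=[CH:2]\[CH:6]=[CH2:1].O=[S:9]=O`. The step drawn here, read from left to right, is a cheletropic loss of sulfur dioxide from a 3-sulfolene to a diene.

The reactant is a five-membered ring made of S9, C8, C2, C6 and C1. S9 is bonded to two ring carbons, C8 and C1, and it carries two doubly bonded oxygens. C8 bears a methoxy group and one hydrogen, and it is drawn as a stereocentre. C1 is a methylene carbon with two hydrogens. C2 and C6 lie between them, each with one hydrogen, and they are joined by the one carbon-carbon double bond of the ring.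

Now take the changes one pair of atoms at a time. Two bonds break: C8-S9 and C1-S9. Both are bonds to sulfur, so S9 ends as sulfur dioxide with its two oxygens. The carbon chain stays connected from C8 through C2 and C6 to C1, and what changes there is bond order. C8-C2 rises to a double bond. C6-C1 rises to a double bond. C2-C6 drops to a single bond. The methoxy group keeps its bonds, and every hydrogen stays on its carbon.

The product is an open chain of four carbons with a double bond at each end. C8 bears the methoxy group and one hydrogen and is no longer a stereocentre, C1 is a methylene end, and the C8-C2 double bond is drawn with the methoxy group and C6 cis to each other.

Both barriers count from the reactant at its lowest located minimum, at B3LYP-D3(BJ)/def2-SVP in the gas phase, with geometries and harmonic frequencies of that level; in this class one molecule passes through the saddle point. Vibrations keep half a quantum each even at absolute zero: the zero-point energy; its change on the way to the saddle point goes into the barrier. 14.2 kcal/mol in electronic energy, 12.7 kcal/mol with zero-point energy: a correction of -1.5 kcal/mol. 488 reactions counted for the class: a median correction of -2.0 kcal/mol, four in five between -2.2 kcal/mol and -1.7 kcal/mol. A margin of 0.3 kcal/mol around the electronic barrier less 2.0 kcal/mol took in at least four in five of these reactions: keep it for a further reaction. Here: 14.2 kcal/mol less 2.0 kcal/mol leaves 12.2 kcal/mol, against 12.7 kcal/mol computed: 0.5 kcal/mol apart, outside the margin. B3LYP-D3(BJ)/def2-SVP puts this step's electronic barrier too low: on the same geometries ωB97M-V/def2-TZVP gives 28.2 kcal/mol.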